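An acid group on one side and an amino group on the other sit next to the reacting atoms in `C[C:2](=O)[OH:1].C[C:7](N)=[CH2:9]>>C[C:2](=O)[CH2:9][C@@:7](C)(N)[OH:1]`. A class here gathers steps in which the same bonds change; in this step a carbon-carbon bond forms, a carbon-oxygen bond forms, a carbon-oxygen bond breaks and a carbon-carbon double bond becomes a single bond; its fellow members are steps that start from two molecules, from a public data set, recomputed here. The class takes in which changing bonds share an atom and leaves out all else in a structure; in size the members go up to 10 non-hydrogen atoms. Acetic acid supplies C2, its carbonyl carbon, which bears a methyl group and the carbonyl oxygen besides the hydroxyl oxygen O1. The other molecule is an enamine: C7 bears a methyl group and the amino group and is double-bonded to C9, a methylene end with two hydrogens. C2-C9 forms, joining the carbonyl carbon of the acid to the methylene end. O1-C7 forms, placing the hydroxyl oxygen on the carbon that holds the amino group. C2-O1 breaks, and C7-C9 drops to a single bond. At the saddle point the reacting atoms C2, C9, C7 and O1 form a ring of four atoms. New in the product are a ketone carbonyl at C2, now bonded to the methylene carbon C9, and a stereocentre at C7, which now bears a hydroxyl group beside its amino and methyl groups. On geometries from B3LYP-D3(BJ)/def2-SVP throughout: electronic energies in the gas phase, with barriers from the separated molecules. This step's barrier reads 33.6 kcal/mol at B3LYP-D3(BJ)/def2-SVP and 36.1 kcal/mol at ωB97M-V/def2-TZVP, a move by +2.5 kcal/mol. In its class, 179 steps computed alike, the same change comes to +5.3 kcal/mol in the median and to between +2.7 kcal/mol and +9.2 kcal/mol in eight of ten: this step lies under the lower end of that span. What carries over to a next step computed alike is the barrier at B3LYP-D3(BJ)/def2-SVP plus the class's median, with an allowance of 3.9 kcal/mol, as an estimate of the barrier at ωB97M-V/def2-TZVP: eight of ten or more of the counted steps lay inside. With nothing added this step's barriers at B3LYP-D3(BJ)/def2-SVP and at ωB97M-V/def2-TZVP lie 2.5 kcal/mol apart; with the median added the sum reads 38.9 kcal/mol and misses by 2.8 kcal/mol: within the allowance; on this step the median added makes the miss larger, not smaller; that allowance is the span's longer side from the median: a step can lie beyond the end nearer the median and within the allowance. This step is one of the 179 steps counted.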